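`COC(=O)C[N:3]=[N+:5]=[N-:1].CN(C)[CH:6]=[CH2:7]`

Student: When this azide meets this alkene, which bonds change, and what does the calculation say about the way there?

Tutor: Good question, and we can take it slowly. Start with the bonds that have to be made: N3-C7 forms and N1-C6 forms. No bond is drawn as breaking outright. N3-N5 drops to a single bond and C7-C6 drops to a single bond. Here is the reaction as drawn, with labels on the reacting atoms: `COC(=O)C[N:3]=[N+:5]=[N-:1].CN(C)[CH:6]=[CH2:7]>>COC(=O)C[N:3]1[N:5]=[N:1][C@@H:6](N(C)C)[CH2:7]1`. As drawn, from left to right, this step is a 1,3-dipolar cycloaddition of an azide to an alkene.

Read the labels on the left side with care. In the azide, N3 carries the methylene group that leads to the ester group, N5 stands in the middle of the three nitrogens, and N1 is the terminal nitrogen. In the alkene, C6 carries the dimethylamino group, and C7 is the methylene end. On the right side, N3 is bonded to N5 and C7, and N1 is bonded to N5 and C6. The dimethylamino group stays on C6, and the ester group stays attached through its methylene group to N3. The new ring has five atoms: N3, N5, N1, C6 and C7.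

With the structures read, we can turn to the energies. For everything that comes, energies are given in electronic energy at B3LYP-D3(BJ)/def2-SVP in the gas phase and a barrier is counted from the complex of the two partners, unless something else is named. Charges are IAO charges and bond orders are Wiberg bond orders in the IAO basis.

Now follow the path from the reactant end, and keep your eye on N3 and C7 and on N1 and C6. Once 25% of the stretch of the path in which the bonds change lies behind, the electronic energy at B3LYP-D3(BJ)/def2-SVP in the gas phase has come to 18.0 kcal/mol above the complex of the two partners; N3-C7 measures 2.26 Å (bond order 0.19), N1-C6 measures 2.44 Å (0.15).

Where does the transition state lie? The transition state comes at 43% of the stretch of the path in which the bonds change. How high is it? The climb comes out as a barrier of 20.9 kcal/mol at B3LYP-D3(BJ)/def2-SVP in the gas phase, in electronic energy, above the complex of the two partners. Beside it stands a barrier of 26.7 kcal/mol at ωB97M-V/def2-TZVP//B3LYP-D3(BJ)/def2-SVP in the gas phase, in electronic energy, above the complex of the two partners. Is the transition state early or late? At the transition state the two forming bonds stand, on average, at 36% of their change in bond order; under 40% counts as early and over 60% as late, so it is early; the per cent of the stretch measures something else, the place on the way. The path has a single stage.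

Now look again at N3-C7 and N1-C6, this time past the transition state. Once 97% of the stretch of the path in which the bonds change lies behind, the electronic energy at B3LYP-D3(BJ)/def2-SVP in the gas phase has come to 10.8 kcal/mol below the complex of the two partners; N3-C7 measures 1.50 Å (bond order 0.95), N1-C6 measures 1.66 Å (0.84). The path goes on beyond the point at 97% of that stretch: the energy there is still 10.5 kcal/mol above the minimum at the product end of the path. The calculation gives a -21.3 kcal/mol reaction energy at B3LYP-D3(BJ)/def2-SVP in the gas phase, in electronic energy, between the minima at the two ends of the path.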